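`C=[C:1]=[O:3].CO[C:8](C)=[C:7]=O`

To make: C8-C1 forms, and C7-O3 forms. To give up: C8-C7 drops to a single bond, and C1-O3 drops to a single bond. Nothing leaves and no hydrogen moves, so every atom of the two starting molecules turns up in the product.

One molecule is ketene itself, `C=[C:1]=[O:3]`. Reading along the chain: a methylene end, then the central carbon C1, then the oxygen O3, with a double bond at each link. The methylene end carries two hydrogens and nothing else, and C1 carries no substituent at all.

The other molecule is methoxy(methyl)ketene, `CO[C:8](C)=[C:7]=O`. It has the same kind of chain: C8 is the end carbon, C7 the central carbon, and a terminal oxygen sits on C7. C8 bears a methyl group and a methoxy group, joined through the methoxy oxygen. These two are the only substituents in the reaction, and both stand directly on a reacting atom.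

The product is `C=[C:1]1[O:3][C:7](=O)[C@:8]1(C)OC`, and it contains a four-membered ring. Going round it: C1, O3, C7, C8, and back to C1. Each atom of the ring has its own fate. C1 keeps the methylene end, which stays outside the ring as a double bond. O3 is now the ring oxygen, sitting between C1 and C7. C7 keeps its terminal oxygen as a carbonyl group, so O3 and C7 together make up a cyclic ester. C8 keeps its methyl and methoxy groups and is the saturated ring carbon between C7 and C1. It carries four different groups, so it is a stereocentre, and the product is drawn as one configuration.

For this reaction's class there is a card, counted over 44 reactions that we computed ourselves; as drawn, each is a [2+2] cycloaddition of two ketenes to a 4-alkylidene beta-lactone (the diketene type), and each has a path that joins its two ends; all of them pair ketene or a monosubstituted ketene with a disubstituted ketene, come from parent structures in which the group on the end carbon of one ketene and the second group, beside methyl, on the end carbon of the other are varied, and have 8 to 10 non-hydrogen atoms in all. The level is ωB97M-V/def2-TZVP//B3LYP-D3(BJ)/def2-SVP in the gas phase, the energies are electronic, and a barrier counts from the separated molecules. From 9.5 kcal/mol to 20.2 kcal/mol run the middle eight tenths of the card's barriers; the median of all is 15.7 kcal/mol. Tried on its own members, each left out in turn, the median of the others misses the calculated barrier by 3.5 kcal/mol on the mean; 43% of these estimates lie within two kcal/mol. Made without this reaction, the estimate is 15.9 kcal/mol. The calculation gives a barrier of 14.7 kcal/mol. Against the card's middle eight tenths this barrier lies inside the span. The estimate is 1.2 kcal/mol too high; this miss is smaller than the card's mean error, 3.5 kcal/mol. At the saddle point, for C8-C1 the card's middle eight tenths run from 1.63 Å to 2.05 Å, the card's estimate is 1.92 Å, the calculated length 1.91 Å; for C7-O3 the card's middle eight tenths run from 2.18 Å to 2.51 Å, the card's estimate is 2.42 Å, the calculated length 2.43 Å. By how far its bonds have changed, this is an early transition state.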